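The forecaster saw the drawn structures, the list of bonds that change, the level and the medium, and it saw no number from the calculation. Energies and distances were hidden from it. The reactant, `O=[C:2]1[CH2:9][CH:7]=[C:1](c2cccc(Cl)c2)[CH2:4][O:8]1`, is a six-membered ring closed through an ester group. Going round the ring from the carbonyl carbon C2, the atoms are C9, C7, C1, C4 and the ring oxygen O8. C9 and C4 are methylene carbons, C7 and C1 share the ring double bond, and C1 carries the chlorophenyl group. The products are `O=[C:2]=[O:8]` and the diene `[CH2:9]=[CH:7][C:1](=[CH2:4])c1cccc(Cl)c1`. C9-C2 and C4-O8 break. C9-C7, C1-C4 and O8-C2 each rise to a double bond, and C7-C1 drops to a single bond. C2 leaves with O8 and the carbonyl oxygen, so the fragment lost is carbon dioxide. C9 and C4 end as the terminal methylene carbons of the diene, with C7 and C1 between them.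

As drawn, from left to right, this step is a retro-hetero-Diels-Alder loss of carbon dioxide from a 3,6-dihydro-2-pyranone to a diene.

The forecaster reasoned that six electrons would cycle through the ring in one event. It expected the aryl group on C1 to conjugate with the forming diene and to help at the transition state. It also expected carbon dioxide to be an unusually stable product. The forecaster argued that two single bonds would still have to stretch before the cyclic delocalization paid back. It concluded that a barrier should remain and that this help should not remove it. For the lengths, the forecaster judged C4-O8 to be the weaker and more polarized bond. It expected C4-O8 to start shorter and C9-C2 to stretch more in absolute terms. The transition state should then have C9-C2 as the longer of the two. For the look of that structure, the forecaster pictured both bonds stretched with the diene and carbon dioxide still unfinished. It thought the favorable thermodynamics would pull the transition state toward the reactant side. It concluded that the transition state should be central.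

The first question for the calculation is how high the step stands. Heights need a convention: barriers are counted from the reactant at its lowest located minimum; unless something else is named they are given in free energy (harmonic, 1 atm), in the gas phase, at ωB97M-V/def2-TZVP//B3LYP-D3(BJ)/def2-SVP. The balance of the whole step is a -12.4 kcal/mol reaction energy in free energy (harmonic, 1 atm) between the separate, relaxed molecules of the two sides at ωB97M-V/def2-TZVP//B3LYP-D3(BJ)/def2-SVP in the gas phase. For the climb, the calculation gives a 43.8 kcal/mol barrier in free energy (harmonic, 1 atm) above the reactant at its lowest located minimum at ωB97M-V/def2-TZVP//B3LYP-D3(BJ)/def2-SVP in the gas phase. The blind forecast of 31.0 kcal/mol for the barrier in free energy (harmonic, 1 atm) above the reactant at its lowest located minimum at ωB97M-V/def2-TZVP//B3LYP-D3(BJ)/def2-SVP in the gas phase lies 12.8 kcal/mol under the calculated value.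

Next comes the geometry of the two breaking bonds. The ring bond to the carbonyl carbon appears with C9-C2 measuring 1.52 Å at the reactant end of the path, and the optimised structure has C9-C2 measuring 1.81 Å at the transition state. The forecast of 2.30 Å for C9-C2 is 0.49 Å longer than the calculated value. The ring bond to the oxygen begins the path with C4-O8 measuring 1.43 Å at the reactant end of the path, and the saddle structure has C4-O8 measuring 2.15 Å at the transition state. The forecast of 2.05 Å for C4-O8 is 0.10 Å shorter than the calculated value and counts as a hit. The guess that C9-C2 would stretch more and be the longer of the two at the transition state does not hold.

The rest of the path needs a measure of bonding: by bond order is meant the Wiberg bond order in the IAO basis, by charge the IAO charge, at B3LYP-D3(BJ)/def2-SVP. How far has each bond come at the transition state? The two breaking bonds show a bond order of 0.58 for C9-C2 at the transition state and a bond order of 0.30 for C4-O8. Three further bonds show a bond order of 1.33 for C9-C7, a bond order of 1.45 for C1-C4 and a bond order of 1.52 for O8-C2. A fourth bond shows a bond order of 1.37 for C7-C1. C9-C2 has made 40% of its change in bond order, and C4-O8 has made 68% of its change in bond order. The two breaking bonds have made 54% of their change in bond order on average, and the structure has a synchronicity of 0.74 at the transition state. Along the path the bonds change in one stage, and along the path C4-O8 changes before C9-C2.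

Now the position of the saddle point on the path. The blind forecast that the transition state would be central holds: the transition state is central.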